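Which bonds have to be made and which broken in `CO[C:4](=[O:2])[N-:7][N+:8]#[C:6]c1ccccn1>>CO[c:4]1[o:2][c:6](-c2ccccn2)[n:8][n:7]1`? C6-O2 forms, and every other pair of atoms bonded on the left stays bonded on the right. On the left, O2 sits on C4, C4 on N7, N7 on N8 and N8 on C6, so the chain closes back on itself. C6 carries the pyridine ring and C4 the methoxy group; the formal charges are minus on N7 and plus on N8. As drawn, from left to right, this step is a ring closure of an N-acyl nitrile imine to a 1,3,4-oxadiazole. The ring closes through the carbonyl oxygen of the alkoxycarbonyl group on nitrogen, not through that group's alkoxy oxygen.

The ring of the product, as drawn, has five atoms. C6-N8 is drawn triple on the left, C4-O2 double and N7-C4 single, and the right-hand side places each of them in that ring. What has to be known is how close C6 and O2 have come at the saddle point, how the neighbouring bonds stand there, and how high that point lies.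

The calculation has C6-O2 measuring 2.21 Å at the transition state and C6-O2 measuring 1.38 Å at the product end of the path. The charges are IAO charges and the bond orders are of Wiberg's kind, in the IAO basis, at B3LYP-D3(BJ)/def2-SVP. How far has the new bond come in order? The computed saddle point has C6-O2 with a bond order of 0.24 at the transition state, and C6-O2 has made 21% of its change in bond order. And the bonds of the ring around it? The same structure shows C6-N8 with a bond order of 2.18, C4-O2 with a bond order of 1.55 and N7-C4 with a bond order of 1.18.

Does charge shift on either end of C6-O2 on the way there? The calculation places 0.11 e on C6 at the reactant end of the path and 0.21 e on C6 at the transition state. For the other end of the bond, it places -0.49 e on O2 at the reactant end of the path and -0.48 e on O2 at the transition state.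

Where between reactant and product does that put the saddle point? The saddle point is early, and the path has a single stage.

For the energies, unless the sentence names something else, read every energy as electronic energy at PBE0-D3(BJ)/def2-TZVP on geometries from B3LYP-D3(BJ)/def2-SVP in the gas phase and every barrier as measured from the reactant at its lowest located minimum. How high is the climb? The calculation gives an 11.8 kcal/mol barrier above the reactant at its lowest located minimum, in electronic energy at PBE0-D3(BJ)/def2-TZVP//B3LYP-D3(BJ)/def2-SVP in the gas phase. Where does the step end? It closes with a reaction energy that comes to -27.1 kcal/mol between the reactant and the product, each at its lowest located minimum, in electronic energy at PBE0-D3(BJ)/def2-TZVP//B3LYP-D3(BJ)/def2-SVP in the gas phase.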